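Let us put the step on the board: `C[N:5]1[CH2:7][C@:8](C)(c2ccccc2F)[C:1]1=O>>C[N:5]=[C:1]=O.C[C:8](c1ccccc1F)=[CH2:7]`. Two bonds have to break, C8-C1 and C7-N5, and no new pair of atoms gets joined. We start by walking round the reactant, `C[N:5]1[CH2:7][C@:8](C)(c2ccccc2F)[C:1]1=O`, which is a four-membered ring with a carbonyl group in it. N5 carries a methyl group and is bonded to C1 and C7. C7 is a methylene carbon. C8 carries a methyl group and an ortho-fluorophenyl group. C1 holds the carbonyl oxygen and is bonded to N5 and C8. We cut C8-C1 and C7-N5 on the drawing, and two molecules remain: N5 and C1 end up in `C[N:5]=[C:1]=O`, C7 and C8 in `[CH2:7]=[C:8](C)c1ccccc1F`. On the drawing, C8-C7 rises to a double bond, and N5-C1 rises to a double bond.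

As drawn, from left to right, this step is a [2+2] cycloreversion of a beta-lactam to an alkene and an isocyanate.

Somewhere between these two ends lies a saddle point, and the barrier of that one saddle point can be quoted as several numbers, all correct. How high is it once we settle on a convention? How far does the number move if we hold the geometries and change the level? And where does the step lead?

We begin by fixing the convention on the board: here the level is ωB97M-V/def2-TZVP//B3LYP-D3(BJ)/def2-SVP in the gas phase, energies are told in electronic energy and a barrier is measured from the reactant at its lowest located minimum, save where something else is named. For this saddle point, the calculation gives a 61.6 kcal/mol barrier in electronic energy above the reactant at its lowest located minimum at ωB97M-V/def2-TZVP//B3LYP-D3(BJ)/def2-SVP in the gas phase.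

Now we turn to the level of theory. Level after level on the same structures (the saddle point and the minima on both sides, from B3LYP-D3(BJ)/def2-SVP), the barrier in electronic energy above the reactant at its lowest located minimum in the gas phase reads 59.5 kcal/mol at B3LYP-D3(BJ)/def2-SVP, 61.6 kcal/mol at M06-2X/6-311+G(d,p), 63.7 kcal/mol at M06-2X/6-31G(d), 61.5 kcal/mol at M06-2X/def2-TZVP and 61.6 kcal/mol at ωB97M-V/def2-TZVP.

We write each shift in a column beside its barrier. With B3LYP-D3(BJ)/def2-SVP as the reference, M06-2X/6-311+G(d,p)//B3LYP-D3(BJ)/def2-SVP gives a barrier, counted from the reactant at its lowest located minimum, that is 2.1 kcal/mol higher, in electronic energy in the gas phase. On the next line of the column, with B3LYP-D3(BJ)/def2-SVP as the reference, M06-2X/6-31G(d)//B3LYP-D3(BJ)/def2-SVP gives a barrier, counted from the reactant at its lowest located minimum, that is 4.2 kcal/mol higher, in electronic energy in the gas phase. On the third line, with B3LYP-D3(BJ)/def2-SVP as the reference, M06-2X/def2-TZVP//B3LYP-D3(BJ)/def2-SVP gives a barrier, counted from the reactant at its lowest located minimum, that is 2.0 kcal/mol higher, in electronic energy in the gas phase.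

That leaves the far end of the path, with the two molecules apart. The step has a reaction energy that comes to 11.0 kcal/mol in electronic energy between the minima at the two ends of the path at B3LYP-D3(BJ)/def2-SVP in the gas phase. It also has a reaction energy that comes to 14.3 kcal/mol in electronic energy between the minima at the two ends of the path at ωB97M-V/def2-TZVP//B3LYP-D3(BJ)/def2-SVP in the gas phase.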